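Student: People quote several barriers for one saddle point, so what does "the barrier" of this step mean?

Tutor: Start with the bonds that have to be made and broken in `CC[S@@:4](=O)C1CC1.C1CC1[C:1](=[O:9])[O:3][OH:5]>>CC[S:4](=O)(C1CC1)=[O:5].C1CC1[C:1]([OH:9])=[O:3]`. S4-O5 and H5-O9 form, while O5-H5 and O5-O3 break. Read across, O5 leaves O3 and ends on S4, and H5 leaves O5 and ends on O9. On the drawn structures, O3-C1 rises to a double bond and C1-O9 drops to a single bond. Both starting molecules carry a three-membered carbon ring, and both rings come through unchanged.

The step drawn here, read from left to right, is an oxidation of a sulfoxide to a sulfone by a peracid.

The barrier is computed for the neutral sulfoxide and the neutral peracid in the gas phase, so it gives no rate, and this step alone does not show how a sulfoxide compares with its sulfide.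

So there are some plain questions to put to this one saddle point. How high does it stand above the two separated molecules? Does that height stay the same for every kind of energy? What happens to it at other levels and in other media?

We need a convention before any number: unless something else is named, barriers are counted from the separated molecules and given in electronic energy, in the gas phase, at ωB97M-V/def2-TZVP//B3LYP-D3(BJ)/def2-SVP. On that footing, the step has a barrier of 17.5 kcal/mol above the separated molecules, in electronic energy at ωB97M-V/def2-TZVP//B3LYP-D3(BJ)/def2-SVP in the gas phase.

Now keep the structures and change only the kind of energy. Zero-point energy is the next term to bring in, and with it the step has a barrier of 17.6 kcal/mol above the separated molecules, in electronic energy with zero-point energy at ωB97M-V/def2-TZVP//B3LYP-D3(BJ)/def2-SVP in the gas phase. Enthalpy gives a barrier of 17.7 kcal/mol above the separated molecules, in enthalpy at ωB97M-V/def2-TZVP//B3LYP-D3(BJ)/def2-SVP in the gas phase.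

Free energy is the next kind on the way. The free energy of activation is the free energy of the saddle point minus that of the separated molecules in their standard state. The step then shows a barrier of 29.4 kcal/mol above the separated molecules, in free energy (harmonic, 1 atm) at ωB97M-V/def2-TZVP//B3LYP-D3(BJ)/def2-SVP in the gas phase. A change in the treatment of the low modes brings a barrier of 30.8 kcal/mol above the separated molecules, in free energy (low modes after Grimme, 1 atm) at ωB97M-V/def2-TZVP//B3LYP-D3(BJ)/def2-SVP in the gas phase. A change of standard state, with the harmonic treatment back in place, brings a barrier of 27.5 kcal/mol above the separated molecules, in free energy (harmonic, 1 M) at ωB97M-V/def2-TZVP//B3LYP-D3(BJ)/def2-SVP in the gas phase. Both changes at once bring a barrier of 28.9 kcal/mol above the separated molecules, in free energy (low modes after Grimme, 1 M) at ωB97M-V/def2-TZVP//B3LYP-D3(BJ)/def2-SVP in the gas phase.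

Next, return to electronic energy and change the method, while the geometries stay put. Keeping the structures of the saddle point and of the minima on both sides as B3LYP-D3(BJ)/def2-SVP gave them, the barrier in electronic energy above the separated molecules in the gas phase is 5.8 kcal/mol at B3LYP-D3(BJ)/def2-SVP, 9.7 kcal/mol at B3LYP/6-31G(d), 6.8 kcal/mol at B3LYP-D3(BJ)/def2-TZVP, 19.2 kcal/mol at M06-2X/6-31G(d) and 17.5 kcal/mol at ωB97M-V/def2-TZVP.

Now take the level that made the geometries as the reference and walk through the others in turn. To begin with, from B3LYP-D3(BJ)/def2-SVP to B3LYP/6-31G(d)//B3LYP-D3(BJ)/def2-SVP the barrier, counted from the separated molecules, rises by 3.9 kcal/mol; both barriers are in electronic energy in the gas phase. Next, from B3LYP-D3(BJ)/def2-SVP to B3LYP-D3(BJ)/def2-TZVP//B3LYP-D3(BJ)/def2-SVP the barrier, counted from the separated molecules, moves by 1.0 kcal/mol: the two values count as about the same; both barriers are in electronic energy in the gas phase. Lastly, from B3LYP-D3(BJ)/def2-SVP to M06-2X/6-31G(d)//B3LYP-D3(BJ)/def2-SVP the barrier, counted from the separated molecules, rises by 13.4 kcal/mol; both barriers are in electronic energy in the gas phase.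

The medium remains, with that same reference level. For the one solvent, the barrier, counted from the separated molecules, rises by 1.1 kcal/mol on the way from the gas phase into a conductor-like polarizable continuum model of acetonitrile, at B3LYP-D3(BJ)/def2-SVP, in electronic energy. With its second model, the barrier, counted from the separated molecules, rises by 1.9 kcal/mol on the way from the gas phase into the SMD (solvation model based on density) continuum model of acetonitrile, at B3LYP-D3(BJ)/def2-SVP, in electronic energy. For the other solvent, the barrier, counted from the separated molecules, moves by 0.5 kcal/mol on the way from the gas phase into a conductor-like polarizable continuum model of toluene, at B3LYP-D3(BJ)/def2-SVP, in electronic energy: the two values count as about the same. With its second model, the barrier, counted from the separated molecules, rises by 1.5 kcal/mol on the way from the gas phase into the SMD (solvation model based on density) continuum model of toluene, at B3LYP-D3(BJ)/def2-SVP, in electronic energy.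

Where does the step lead once it is over the saddle point? The step shows a reaction energy that comes to -63.6 kcal/mol between the minima at the two ends of the path, in electronic energy at B3LYP-D3(BJ)/def2-SVP in the gas phase. It has a reaction energy that comes to -77.8 kcal/mol between the minima at the two ends of the path, in electronic energy at ωB97M-V/def2-TZVP//B3LYP-D3(BJ)/def2-SVP in the gas phase.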